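`CC(=O)Oc1cccc([C:8]#[N+:2][S-:1])c1.[CH:9]#[CH:3]`

The reacting end of the aryl partner is a chain of three atoms, C8, N2 and S1, and its groups can be read straight off the drawing. C8 carries the aryl ring, and on that ring an acetoxy group stands meta to the ring carbon that bears C8. N2 stands between C8 and S1, has no substituent of its own and bears the formal positive charge. S1 ends the chain, with the formal negative charge and no further group. The other partner is acetylene, whose carbons C9 and C3 each carry one hydrogen and nothing else. The reaction as drawn is `CC(=O)Oc1cccc([C:8]#[N+:2][S-:1])c1.[CH:9]#[CH:3]>>CC(=O)Oc1cccc(-[c:8]2[n:2][s:1][cH:3][cH:9]2)c1`.

Reading across the arrow, the two ends of the chain take up the two carbons of acetylene. C8-C9 forms at one end and S1-C3 forms at the other, so two new bonds close a ring. The product as drawn holds a five-membered ring with one sulfur, one nitrogen and three carbons. Round that ring run S1, N2, C8, C9 and C3, with S1 still joined to N2 and the aryl ring attached at C8. C9 and C3 each keep their hydrogen, and the formal charges drawn on N2 and S1 are gone from the product. The acetoxy group and the aryl ring carry no label, and no bond within them changes. The two ends of acetylene are alike as drawn, so exchanging C9 and C3 gives the same product.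

What the drawing leaves open is the energy of the saddle point between these structures. How high is the barrier to this ring closure?

Each number in a solvent rests on single points at the gas-phase geometries, in electronic energy at B3LYP-D3(BJ)/def2-SVP, and is set against the gas phase; the barrier is counted from the complex of the two partners; up to 0.5 kcal/mol counts as about the same. The step under discussion is the joining of acetylene to the chain at C8 and S1. For this step, the calculation finds a barrier of 14.0 kcal/mol in the gas phase. With the conductor-like model, acetonitrile raises the barrier by 0.6 kcal/mol; toluene raises it by 0.3 kcal/mol: the second counts as about the same as in the gas phase. With SMD, acetonitrile raises the barrier by 0.4 kcal/mol; toluene raises it by 0.4 kcal/mol: both count as about the same as in the gas phase. Which of the two continuum models is used, the conductor-like one or SMD, moves the barrier by no more than 0.5 kcal/mol for either solvent. By charge is meant the IAO charge. The labelled atoms are S1, N2 and C8 of the chain and C9 and C3 of acetylene as drawn; C8-C9 and S1-C3 form at them, and C8-N2 and C9-C3, triple bonds in the reactants, become ring bonds of the product. Signs aside, the labelled atoms bear about as much charge at the transition state as at the reactant end of the path. Take 100 steps computed alike whose labelled atoms bear about as much charge, signs aside, at the transition state: acetonitrile in the conductor-like model lowers the barrier in 48 of them, leaves it about the same in 35 and raises it in 17; this step is among the 17 with the higher barrier; in SMD acetonitrile leaves this step's barrier about the same.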